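The ring of atoms in which the bonds change belongs to the saddle point of this reaction: `CC[N+:3](=[CH2:9])[O-:8].Fc1c(F)c(F)c([C:7]#[CH:1])c(F)c1F>>CC[N:3]1[CH2:9][CH:1]=[C:7](c2c(F)c(F)c(F)c(F)c2F)[O:8]1`. At that saddle point the reacting atoms form a ring of five atoms, C9, N3, O8, C7 and C1. As drawn, from left to right, this step is a 1,3-dipolar cycloaddition of a nitrone to an alkyne.

Two molecules stand on the left. In one, N3 carries an ethyl group, a double bond to the methylene carbon C9 and a single bond to O8, with a formal positive charge on N3 and a formal negative charge on O8. In the other, a triple bond joins C1, which bears a hydrogen, to C7, which bears a pentafluorophenyl ring. One molecule stands on the right, with C9 bonded to C1 and O8 bonded to C7, so a ring closes through N3. Two bonds form, C9-C1 and O8-C7. C9-N3 drops to a single bond, and C1-C7 ends as a double bond inside the ring.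

The saddle point and the minima on both sides were optimised at B3LYP-D3(BJ)/def2-SVP, and every other level in this discussion is a single point on those geometries. What does a change of level do to the height of this one saddle point? Does each change act in the same direction? What does the energy between the two sides come to at each level?

The level is B3LYP-D3(BJ)/def2-SVP in the gas phase, the energies are given in electronic energy and a barrier is counted from the separated molecules, unless something else is named.

The shifts come first, beginning with one pair of single-point levels.

In electronic energy in the gas phase, the change from B3LYP-D3(BJ)/def2-SVP to B3LYP/6-31G(d)//B3LYP-D3(BJ)/def2-SVP raises the barrier, counted from the separated molecules, by 6.5 kcal/mol.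

The second member of that pair differs from the first in its basis set alone.

In electronic energy in the gas phase, the change from B3LYP-D3(BJ)/def2-SVP to B3LYP/def2-SVP//B3LYP-D3(BJ)/def2-SVP raises the barrier, counted from the separated molecules, by 7.2 kcal/mol.

The remaining pair likewise differs within itself in basis set alone, and its smaller basis set is the one used for the geometries.

In electronic energy in the gas phase, the change from B3LYP-D3(BJ)/def2-SVP to PBE0-D3(BJ)/def2-SVP//B3LYP-D3(BJ)/def2-SVP lowers the barrier, counted from the separated molecules, by 1.2 kcal/mol.

The last single-point level completes the series.

In electronic energy in the gas phase, the change from B3LYP-D3(BJ)/def2-SVP to PBE0-D3(BJ)/def2-TZVP//B3LYP-D3(BJ)/def2-SVP raises the barrier, counted from the separated molecules, by 3.2 kcal/mol.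

With the shifts told, the barriers themselves can stand side by side, and on the geometries optimised at B3LYP-D3(BJ)/def2-SVP, the saddle point's and those of the minima on both sides, the barrier in electronic energy above the separated molecules in the gas phase comes to 4.5 kcal/mol at B3LYP-D3(BJ)/def2-SVP, 11.0 kcal/mol at B3LYP/6-31G(d), 11.7 kcal/mol at B3LYP/def2-SVP, 3.3 kcal/mol at PBE0-D3(BJ)/def2-SVP and 7.7 kcal/mol at PBE0-D3(BJ)/def2-TZVP.

The two ends of the step remain, in the same order of levels. The calculation places the product at a reaction energy that comes to -50.3 kcal/mol in electronic energy between the separate, relaxed molecules of the two sides at B3LYP-D3(BJ)/def2-SVP in the gas phase. Next comes a reaction energy that comes to -46.5 kcal/mol in electronic energy between the separate, relaxed molecules of the two sides at B3LYP/6-31G(d)//B3LYP-D3(BJ)/def2-SVP in the gas phase. Beside it stands a reaction energy that comes to -44.0 kcal/mol in electronic energy between the separate, relaxed molecules of the two sides at B3LYP/def2-SVP//B3LYP-D3(BJ)/def2-SVP in the gas phase. The other pair of levels opens with a reaction energy that comes to -57.9 kcal/mol in electronic energy between the separate, relaxed molecules of the two sides at PBE0-D3(BJ)/def2-SVP//B3LYP-D3(BJ)/def2-SVP in the gas phase. The series closes with a reaction energy that comes to -51.7 kcal/mol in electronic energy between the separate, relaxed molecules of the two sides at PBE0-D3(BJ)/def2-TZVP//B3LYP-D3(BJ)/def2-SVP in the gas phase.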